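`CCO/[CH:7]=[CH:2]/[CH:5]=[CH:1]/CCC[CH:4]=[CH2:8]`

The ethoxy group sits on C7, at one end of a conjugated pair of double bonds that runs through C7, C2, C5 and C1. The other end, C1, carries a saturated chain of three methylene groups. That chain ends at C4, which is double-bonded to the methylene end C8. No further group stands on either unsaturated unit. The reaction as drawn is `CCO/[CH:7]=[CH:2]/[CH:5]=[CH:1]/CCC[CH:4]=[CH2:8]>>CCO[C@@H:7]1[CH2:8][C@H:4]2CCC[C@@H:1]2[CH:5]=[CH:2]1`. As drawn, from left to right, this step is an intramolecular Diels-Alder reaction. The drawn product has a six-membered ring fused to a five-membered ring. C1-C4 and C7-C8 form in this step. C1-C5, C2-C7 and C4-C8 each drop to a single bond, and C5-C2 rises to a double bond.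

From these structures one would expect the ethoxy group to make the diene electron rich. The forecaster reasoned that a plain terminal alkene would be a weak partner for that diene, so the barrier should stay near that of a parent hydrocarbon case. The three-carbon tether was thought to push the barrier somewhat above that of an untethered case. The forecaster judged that trading two pi bonds for two sigma bonds would release much energy. It expected the fused five-membered ring and the trans ring junction to take back some of that gain.

Unless something else is named, an energy here is an electronic energy at ωB97M-V/def2-TZVP on geometries from B3LYP-D3(BJ)/def2-SVP in the gas phase and a barrier is counted from the reactant at its lowest located minimum. At the saddle point the ring fusion is trans. The calculation gives a barrier of 30.2 kcal/mol at ωB97M-V/def2-TZVP//B3LYP-D3(BJ)/def2-SVP in the gas phase, in electronic energy, above the reactant at its lowest located minimum. Concerning the barrier, the blind forecast of 26.0 kcal/mol for the barrier in electronic energy above the reactant at its lowest located minimum at ωB97M-V/def2-TZVP//B3LYP-D3(BJ)/def2-SVP in the gas phase proved 4.2 kcal/mol too low.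

The minimum at the reactant end of the path is a starting point of its own. Counted from there, the saddle point has a barrier of 24.5 kcal/mol at ωB97M-V/def2-TZVP//B3LYP-D3(BJ)/def2-SVP in the gas phase, in electronic energy, above the minimum at the reactant end of the path.

The level of theory can change while the geometries stay fixed. On the geometries optimised at B3LYP-D3(BJ)/def2-SVP, the saddle point's and those of the minima on both sides, the barrier in electronic energy above the reactant at its lowest located minimum in the gas phase comes to 25.7 kcal/mol at B3LYP-D3(BJ)/def2-SVP, 32.4 kcal/mol at B3LYP/6-31G(d), 30.3 kcal/mol at M06-2X/def2-TZVP, 31.0 kcal/mol at ωB97X-D/6-311+G(d,p) and 30.2 kcal/mol at ωB97M-V/def2-TZVP. With B3LYP-D3(BJ)/def2-SVP as the reference, B3LYP/6-31G(d)//B3LYP-D3(BJ)/def2-SVP gives a barrier, counted from the reactant at its lowest located minimum, that is 6.7 kcal/mol higher, in electronic energy in the gas phase. Next in this comparison, with B3LYP-D3(BJ)/def2-SVP as the reference, M06-2X/def2-TZVP//B3LYP-D3(BJ)/def2-SVP gives a barrier, counted from the reactant at its lowest located minimum, that is 4.6 kcal/mol higher, in electronic energy in the gas phase. The third comparison completes the series: with B3LYP-D3(BJ)/def2-SVP as the reference, ωB97X-D/6-311+G(d,p)//B3LYP-D3(BJ)/def2-SVP gives a barrier, counted from the reactant at its lowest located minimum, that is 5.3 kcal/mol higher, in electronic energy in the gas phase.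

The medium comes last among the settings, with four continuum descriptions at hand. First, going from the gas phase to a conductor-like polarizable continuum model of acetonitrile at B3LYP-D3(BJ)/def2-SVP, in electronic energy, moves the barrier, counted from the reactant at its lowest located minimum, by 0.2 kcal/mol: the two values count as about the same. Next, going from the gas phase to the SMD (solvation model based on density) continuum model of acetonitrile at B3LYP-D3(BJ)/def2-SVP, in electronic energy, moves the barrier, counted from the reactant at its lowest located minimum, by 0.1 kcal/mol: the two values count as about the same. For the third, going from the gas phase to a conductor-like polarizable continuum model of toluene at B3LYP-D3(BJ)/def2-SVP, in electronic energy, moves the barrier, counted from the reactant at its lowest located minimum, by 0.2 kcal/mol: the two values count as about the same. For the fourth, going from the gas phase to the SMD (solvation model based on density) continuum model of toluene at B3LYP-D3(BJ)/def2-SVP, in electronic energy, moves the barrier, counted from the reactant at its lowest located minimum, by 0.1 kcal/mol: the two values count as about the same.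

The step leads on to the fused bicyclic product. The path ends with a reaction energy of -35.7 kcal/mol at ωB97M-V/def2-TZVP//B3LYP-D3(BJ)/def2-SVP in the gas phase, in electronic energy, between the minima at the two ends of the path. The step also carries a reaction energy of -30.6 kcal/mol at B3LYP-D3(BJ)/def2-SVP in the gas phase, in electronic energy, between the minima at the two ends of the path. The step shows a reaction energy of -31.0 kcal/mol at ωB97M-V/def2-TZVP//B3LYP-D3(BJ)/def2-SVP in the gas phase, in electronic energy, between the reactant and the product, each at its lowest located minimum. The blind forecast of -34.0 kcal/mol for the reaction energy in electronic energy between the reactant and the product, each at its lowest located minimum at ωB97M-V/def2-TZVP//B3LYP-D3(BJ)/def2-SVP in the gas phase proved 3.0 kcal/mol too low.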